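`C[C@H]1[C@H](C=O)[C@@H:6]2[C:2](=O)[O:7][C@H:3]1[CH:5]=[CH:9]2`

C6-C2 and C3-O7 are the two bonds that have to break in `C[C@H]1[C@H](C=O)[C@@H:6]2[C:2](=O)[O:7][C@H:3]1[CH:5]=[CH:9]2>>O=[C:2]=[O:7].C[C@H]1[C@H](C=O)[CH:6]=[CH:9][CH:5]=[CH:3]1`. C2 and O7 form a two-atom bridge between C6 and C3, and C2 carries a carbonyl oxygen, so that bridge leaves as carbon dioxide. In the remaining carbons, C9-C5 drops to a single bond, while C6-C9 and C5-C3 each rise to a double bond. O7-C2 rises to a double bond as well. What remains is a six-membered ring with two double bonds, still bearing its methyl group and its formyl group.

The step drawn here, read from left to right, is a retro-Diels-Alder loss of carbon dioxide from the bicyclic adduct of a 2-pyrone and an alkene.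

What is open can be put as questions. How high is the saddle point between these structures? From which starting point does the count run? How far does the number move with the level of theory, and how far with the medium? And where does the step end?

The height comes first, and it needs a convention. The setting, unless another is named: electronic energy, ωB97M-V/def2-TZVP//B3LYP-D3(BJ)/def2-SVP, the gas phase; a barrier is measured from the reactant at its lowest located minimum. The climb to the saddle point comes out as a 38.1 kcal/mol barrier at ωB97M-V/def2-TZVP//B3LYP-D3(BJ)/def2-SVP in the gas phase, in electronic energy, above the reactant at its lowest located minimum.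

Does the count depend on its starting point? The reactant is a single molecule. The minimum at the reactant end of the path is a starting point of its own, and counted from it the climb is a 38.1 kcal/mol barrier at ωB97M-V/def2-TZVP//B3LYP-D3(BJ)/def2-SVP in the gas phase, in electronic energy, above the minimum at the reactant end of the path.

What does the level of theory do to the same saddle point? One set of structures, the saddle point and the minima on both sides as optimised at B3LYP-D3(BJ)/def2-SVP, gives a barrier in electronic energy above the reactant at its lowest located minimum in the gas phase of 31.4 kcal/mol at B3LYP-D3(BJ)/def2-SVP, 28.8 kcal/mol at B3LYP-D3(BJ)/def2-TZVP, 38.0 kcal/mol at M06-2X/6-311+G(d,p), 36.8 kcal/mol at PBE0-D3(BJ)/def2-SVP and 38.1 kcal/mol at ωB97M-V/def2-TZVP.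

How far does each level stand from the one that made the geometries? Staying with the functional of the geometries, set against B3LYP-D3(BJ)/def2-SVP, B3LYP-D3(BJ)/def2-TZVP//B3LYP-D3(BJ)/def2-SVP lowers the barrier, counted from the reactant at its lowest located minimum, by 2.6 kcal/mol, both in electronic energy in the gas phase. With another functional, set against B3LYP-D3(BJ)/def2-SVP, M06-2X/6-311+G(d,p)//B3LYP-D3(BJ)/def2-SVP raises the barrier, counted from the reactant at its lowest located minimum, by 6.6 kcal/mol, both in electronic energy in the gas phase, and set against B3LYP-D3(BJ)/def2-SVP, PBE0-D3(BJ)/def2-SVP//B3LYP-D3(BJ)/def2-SVP raises the barrier, counted from the reactant at its lowest located minimum, by 5.4 kcal/mol, both in electronic energy in the gas phase.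

What about the medium? The calculation treats two solvents, each with two continuum models. For the one solvent, going from the gas phase to a conductor-like polarizable continuum model of acetonitrile at B3LYP-D3(BJ)/def2-SVP, in electronic energy, lowers the barrier, counted from the reactant at its lowest located minimum, by 1.9 kcal/mol, and going from the gas phase to the SMD (solvation model based on density) continuum model of acetonitrile at B3LYP-D3(BJ)/def2-SVP, in electronic energy, lowers the barrier, counted from the reactant at its lowest located minimum, by 1.6 kcal/mol. For the other, going from the gas phase to a conductor-like polarizable continuum model of toluene at B3LYP-D3(BJ)/def2-SVP, in electronic energy, moves the barrier, counted from the reactant at its lowest located minimum, by 1.0 kcal/mol, which counts as about the same, and going from the gas phase to the SMD (solvation model based on density) continuum model of toluene at B3LYP-D3(BJ)/def2-SVP, in electronic energy, moves the barrier, counted from the reactant at its lowest located minimum, by 0.7 kcal/mol, which counts as about the same.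

Where does the step lead? The path ends with a -5.5 kcal/mol reaction energy at ωB97M-V/def2-TZVP//B3LYP-D3(BJ)/def2-SVP in the gas phase, in electronic energy, between the minima at the two ends of the path. The level of the geometries returns a -8.5 kcal/mol reaction energy at B3LYP-D3(BJ)/def2-SVP in the gas phase, in electronic energy, between the minima at the two ends of the path.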